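`CC(=O)[N-:9][N+:6](C)=[CH2:3].NC(=O)[CH:5]=[CH2:2]`

Can you find C3-C2 and N9-C5, the two bonds you have to make, and the bonds that have to give way, in this reaction: `CC(=O)[N-:9][N+:6](C)=[CH2:3].NC(=O)[CH:5]=[CH2:2]>>CC(=O)[N:9]1[N:6](C)[CH2:3][CH2:2][C@H:5]1C(N)=O`?

As drawn, from left to right, this step is a 1,3-dipolar cycloaddition of an azomethine imine to an alkene.

Left of the plus sign stands the azomethine imine, an open chain. What sits on it? N9 carries the formal negative charge and an acetyl group; N6 carries the formal positive charge and a methyl group, and it is double-bonded to C3, a methylene carbon. Right of the plus sign stands the alkene, with C2 as its methylene end and C5 as its other carbon, which holds one hydrogen and a carbamoyl group. And the product? It is one neutral molecule with a five-membered ring, running N9, N6, C3, C2, C5. Now the bond changes. C3-C2 forms, a new bond between the two methylene carbons. N9-C5 forms too, a new bond between the nitrogen with the acetyl group and the carbon with the carbamoyl group. C3-N6 drops to a single bond, and C2-C5 drops to a single bond. Which bond is gone altogether? None is, as drawn. In the product C5 is a stereocentre, drawn with one configuration.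

The geometries come from B3LYP-D3(BJ)/def2-SVP and stay the same at both levels; electronic energies in the gas phase are used throughout; each reaction energy is taken between the separate, relaxed molecules of the two sides. From B3LYP-D3(BJ)/def2-SVP to B3LYP-D3(BJ)/def2-TZVP this step's reaction energy goes from -55.3 kcal/mol to -45.6 kcal/mol: the reaction energy shifts by +9.7 kcal/mol. Among the 238 steps counted for this class, the median shift is +8.8 kcal/mol and eight of ten fall between +8.0 kcal/mol and +10.1 kcal/mol; among those counted, this step lies inside that span. For a further step in this class, add 8.8 kcal/mol to the value at B3LYP-D3(BJ)/def2-SVP, and the result estimates its reaction energy at B3LYP-D3(BJ)/def2-TZVP; the margin is 1.3 kcal/mol (how far the span above reaches from its median); such a margin covers the move from one level to the other and says nothing of the error left at the second. Worked on this step, -55.3 kcal/mol plus 8.8 kcal/mol makes -46.5 kcal/mol; the calculation at B3LYP-D3(BJ)/def2-TZVP has -45.6 kcal/mol, a gap of 0.9 kcal/mol, inside the margin.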